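On seeing `C[C:2](=[O:6])[C@@H:3](c1ccncc1)[SiH:5](C)C>>C/[C:2]([O:6][SiH:5](C)C)=[CH:3]/c1ccncc1` the forecaster thought of silicon moving within one molecule from the alpha carbon C3 to the carbonyl oxygen O6. As drawn, from left to right, this step is a 1,3-shift of a silyl group from carbon to oxygen. On the left, C3 carries the silicon, one hydrogen and a pyridyl ring joined through the ring carbon opposite its nitrogen. C3 is also bonded to the carbonyl carbon C2, which bears a methyl group. The silicon carries two methyl groups and one hydrogen, and these stay in place on both sides of the drawing. On the right, the silicon sits on O6, and C2 and C3 are joined by a double bond. Four bonds therefore differ in the drawing: Si5-C3 breaks, Si5-O6 forms, C2-O6 drops to a single bond and C3-C2 rises to a double bond.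

The forecaster pictured a cyclic arrangement with silicon between the departing carbon and the arriving oxygen. It pictured those two atoms in apical positions around silicon, which is mistaken, since the ring they share with silicon is too small for both to be apical. It reasoned that silicon would expand its coordination readily, and that the cyclic arrangement should stay affordable. The forecaster expected the pyridyl ring to delocalise the negative charge building at C3 as the bond to silicon loosened. It expected the new silicon-oxygen bond to be strong. Breaking the carbon-silicon bond in a constrained geometry should still cost energy. The forecaster concluded that the aryl stabilisation should shave the barrier slightly. For the geometry, the forecaster expected a stretched carbon-silicon bond at the saddle point. The silicon-oxygen bond should already be substantially made, because the oxygen lone pair would bind the expanded silicon easily. Bond breaking and bond making should be comparably advanced. The forecaster judged the energy released to be too small to shift the transition state markedly early. It concluded that the transition state would be central.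

In what follows, unless something else is named, an energy here is an electronic energy at ωB97M-V/def2-TZVP on geometries from B3LYP-D3(BJ)/def2-SVP in the gas phase, and a barrier is counted from the reactant at its lowest located minimum. Between the two ends of the step stands a reaction energy of -11.1 kcal/mol in electronic energy between the separate, relaxed molecules of the two sides at ωB97M-V/def2-TZVP//B3LYP-D3(BJ)/def2-SVP in the gas phase. Next comes the surrounding medium. Going from the gas phase to the SMD (solvation model based on density) continuum model of acetonitrile at B3LYP-D3(BJ)/def2-SVP, in electronic energy, moves the barrier, counted from the reactant at its lowest located minimum, by 0.1 kcal/mol, which counts as about the same. Going from the gas phase to the SMD (solvation model based on density) continuum model of toluene at B3LYP-D3(BJ)/def2-SVP, in electronic energy, moves the barrier, counted from the reactant at its lowest located minimum, by 0.0 kcal/mol, which counts as about the same. How high is the climb from the reactant, and how does it vary with the method? Keeping the structures of the saddle point and of the minima on both sides as B3LYP-D3(BJ)/def2-SVP gave them, the barrier in electronic energy above the reactant at its lowest located minimum in the gas phase is 33.8 kcal/mol at B3LYP-D3(BJ)/def2-SVP, 32.9 kcal/mol at B3LYP/6-31G(d), 32.8 kcal/mol at PBE0-D3(BJ)/def2-SVP, 34.3 kcal/mol at ωB97X-D/def2-TZVP and 31.0 kcal/mol at ωB97M-V/def2-TZVP. The blind forecast of 29.0 kcal/mol for the barrier in electronic energy above the reactant at its lowest located minimum at ωB97M-V/def2-TZVP//B3LYP-D3(BJ)/def2-SVP in the gas phase lies 2.0 kcal/mol under the calculated value and counts as a hit.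

The geometry comes next, beginning with the bond that breaks. The optimised reactant has an Si5-C3 distance of 1.94 Å at the reactant end of the path. The saddle point has an Si5-C3 distance of 2.34 Å at the transition state, and the forecast of 2.25 Å for Si5-C3 is 0.09 Å shorter than the calculated value and counts as a hit. On the side of the bond that forms, the optimised product has an Si5-O6 distance of 1.70 Å at the product end of the path. The saddle point shows an Si5-O6 distance of 2.00 Å at the transition state; the forecast of 1.95 Å for Si5-O6 is 0.05 Å shorter than the calculated value and counts as a hit.

How far has each bond travelled at the saddle point? For this question, the charges are IAO charges and the bond orders are of Wiberg's kind, in the IAO basis, at B3LYP-D3(BJ)/def2-SVP. The two bonds at silicon appear as Si5-O6 with a bond order of 0.39 at the transition state and Si5-C3 with a bond order of 0.34. In the carbon-oxygen framework the calculation places C3-C2 with a bond order of 1.24 and C2-O6 with a bond order of 1.46. Si5-O6 has made 52% of its change in bond order, and Si5-C3 has made 57% of its change in bond order. The two forming and breaking bonds have made 54% of their change in bond order on average, with a synchronicity of 0.95 at the transition state. As to the look of the transition state, the blind forecast that the transition state would be central holds: this is a central transition state.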